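How high is the barrier for this step? You can only begin to answer from the drawing, so take that first.

`[Pd:5]<-1([Br:4])([c:6]2cc3[C@H](NC(=S)Nc4ccccc4C)CC(C)(C)Oc3cc2)(<-[P:2](C)(C)C)<-[CH2:3]=[CH2:1]1>>[Pd:5]<-1<-2(<-[P:2](C)(C)C)([Br:4])[CH2:1][CH2:3][c:6]13ccc1c([cH]32)[C@@H](CC(O1)(C)C)NC(=S)Nc1ccccc1C`

Both energies and geometries are those of OrbMol v2, a neural network potential. Now read the left side with me. What sits on the metal? In the starting complex Pd5 carries trimethylphosphine and bromide. You also find two carbon partners there: an aryl ring tied to Pd5 through C6, and an ethene held side-on through C1 and C3. The aryl ring carries a fused second ring with oxygen in it. That second ring bears a carbon with a pair of methyl groups and, on another carbon, a thiourea ending in a methyl-substituted phenyl ring. The thiourea has no bond to Pd5 in either structure, and you can set it aside while you follow the metal.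

Which atoms move? In the drawing C6-C3 forms while Pd5-C3 breaks, Pd5-C6 loosens and C1-C3 drops from a double to a single bond. On the right side you can trace the chain Pd5-C1-C3-C6. The step is an insertion of an alkene into a bond between palladium and an aryl carbon.

The drawing leaves you some questions. Must the alkene turn before it reacts? The alkene starts in the plane of the other ligands, so no turn from an upright form is in the barrier. What stands opposite what around the metal? At the start C6 stands across Pd5 from Br4, at the end C1 from P2, and no rearranged form was computed. Where does the aryl ring finish? The ring that moved stays on Pd5 at the end, side-on through C6 and its neighbour.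

Now take the shape, point by point, beginning with the new bond. C6-C3 measures 1.99 Å at the transition state, against 2.72 Å before the step and 1.52 Å after the step. What happens inside the ethene unit? C1-C3 is 1.35 Å before the step, 1.42 Å in the transition structure and 1.52 Å after the step. How does the metal hold its carbons? Before the step Pd5-C6 is 2.02 Å, at the transition state 2.11 Å. Before the step Pd5-C3 is 2.37 Å, at the transition state 2.36 Å, after the step 2.67 Å. Pd5-C1 is 2.10 Å in the transition structure and 2.03 Å after the step. And the two spectator ligands? Before the step Pd5-P2 is 2.27 Å, at the saddle point 2.33 Å, after the step 2.42 Å. Pd5-Br4 runs from 2.54 Å through 2.48 Å in the transition state to 2.45 Å. Before the step the angle P2-Pd5-Br4 is 92°, at the transition state 93°, after the step 93°.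

Last come the energies. OrbMol v2 imitates ωB97M-V/def2-TZVPD; a small network taught at that level on similar steps corrected its electronic energies. Now return to the opening question. The zero is the starting minimum, in gas-phase electronic energy. The step asks you for a climb of 12.4 kcal/mol to the saddle point. One initial conformer lies behind the barrier. Where does the path end? Counted from the start, the final form is 10.8 kcal/mol lower. That final form faces a barrier that comes to 23.2 kcal/mol for the way back.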